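Which number is "the barrier" of the step below, and how does it shift with the level of theory and the medium of the calculation?

The ring in which the bonds change comes from this reaction as drawn: `C/[CH:1]=[CH:2]/[CH:5]=[CH2:3].COC(OC)[CH:7]=[O:4]>>COC(OC)[C@@H:7]1[CH2:3][CH:5]=[CH:2][C@@H:1](C)[O:4]1`. At the transition state it has six atoms: C1, C2, C5 and C3 from the chain of `[CH2:3]=[CH:5]/[CH:2]=[CH:1]/C`, with C7 and O4 from the carbonyl group of `COC([CH:7]=[O:4])OC`. As drawn, from left to right, this step is a hetero-Diels-Alder reaction of a diene with a heterodienophile. Reading the two sides of the arrow, C3-C7 forms and C1-O4 forms, and these are the two new bonds. C5-C2 rises to a double bond. C3-C5 and C2-C1 each drop to a single bond, and C7-O4 drops to a single bond. The saddle point is the exo one, with the dimethoxymethyl group as reference group.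

How high is this saddle point, then? And how firmly does that height stay put once the settings of the calculation are changed? A convention comes before any answer: what follows is electronic energy at ωB97M-V/def2-TZVP on geometries from B3LYP-D3(BJ)/def2-SVP in the gas phase, with each barrier counted from the separated molecules, wherever nothing else is named. On that footing, the calculation finds a 19.0 kcal/mol barrier in electronic energy above the separated molecules at ωB97M-V/def2-TZVP//B3LYP-D3(BJ)/def2-SVP in the gas phase.

What happens on the same geometries at other levels? Side by side, the barrier in electronic energy above the separated molecules in the gas phase, always with the saddle point and the minima on both sides as optimised at B3LYP-D3(BJ)/def2-SVP, comes to 12.7 kcal/mol at B3LYP-D3(BJ)/def2-SVP, 12.3 kcal/mol at B3LYP-D3(BJ)/6-31G(d), 17.9 kcal/mol at B3LYP-D3(BJ)/def2-TZVP, 17.5 kcal/mol at M06-2X/6-311+G(d,p) and 19.0 kcal/mol at ωB97M-V/def2-TZVP. Each of these can be held against the level that produced the geometries. For the first comparison, set against B3LYP-D3(BJ)/def2-SVP, B3LYP-D3(BJ)/6-31G(d)//B3LYP-D3(BJ)/def2-SVP moves the barrier, counted from the separated molecules, by 0.4 kcal/mol: the two values count as about the same; both barriers are in electronic energy in the gas phase. In the second, set against B3LYP-D3(BJ)/def2-SVP, B3LYP-D3(BJ)/def2-TZVP//B3LYP-D3(BJ)/def2-SVP raises the barrier, counted from the separated molecules, by 5.2 kcal/mol; both barriers are in electronic energy in the gas phase. In the third, set against B3LYP-D3(BJ)/def2-SVP, M06-2X/6-311+G(d,p)//B3LYP-D3(BJ)/def2-SVP raises the barrier, counted from the separated molecules, by 4.8 kcal/mol; both barriers are in electronic energy in the gas phase.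

What does a continuum medium do to the barrier? Two treatments of one solvent come first. With the first of them, at B3LYP-D3(BJ)/def2-SVP, in electronic energy, a conductor-like polarizable continuum model of acetonitrile in place of the gas phase raises the barrier, counted from the separated molecules, by 1.2 kcal/mol. With the second, at B3LYP-D3(BJ)/def2-SVP, in electronic energy, the SMD (solvation model based on density) continuum model of acetonitrile in place of the gas phase raises the barrier, counted from the separated molecules, by 1.4 kcal/mol. Another solvent receives the same pair of treatments. Here the first case is this: at B3LYP-D3(BJ)/def2-SVP, in electronic energy, a conductor-like polarizable continuum model of toluene in place of the gas phase moves the barrier, counted from the separated molecules, by 0.7 kcal/mol: the two values count as about the same. The second case completes the set: at B3LYP-D3(BJ)/def2-SVP, in electronic energy, the SMD (solvation model based on density) continuum model of toluene in place of the gas phase raises the barrier, counted from the separated molecules, by 1.1 kcal/mol.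

Where does the step lead? The new six-membered ring of `COC(OC)[C@@H:7]1[CH2:3][CH:5]=[CH:2][C@@H:1](C)[O:4]1` carries the methyl group on C1 and the dimethoxymethyl group on C7, and its one remaining carbon-carbon double bond is C5-C2. The step has a reaction energy that comes to -26.8 kcal/mol in electronic energy between the minima at the two ends of the path at ωB97M-V/def2-TZVP//B3LYP-D3(BJ)/def2-SVP in the gas phase. The step shows a reaction energy that comes to -24.5 kcal/mol in electronic energy between the minima at the two ends of the path at B3LYP-D3(BJ)/def2-SVP in the gas phase.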